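`F[C:3]([CH:5]=[CH2:1])=[CH2:7].N#C/[CH:9]=[CH:8]/C#N`

Student: How high is the barrier of this cycloaddition, and how far does the number depend on the level that I quote?

Tutor: Start with the ring of atoms in which the bonds change. At the saddle point the reacting atoms C1, C5, C3, C7, C8 and C9 form a ring of six. Four of them come from the diene `F[C:3]([CH:5]=[CH2:1])=[CH2:7]`, which carries a fluorine on C3. The other two, C8 and C9, come from `N#C/[CH:9]=[CH:8]/C#N`, where each bears a cyano group. Read the changes off the drawn structures. C1-C9 forms and C7-C8 forms, and these two new bonds close the ring. C5-C3 rises to a double bond. C1-C5 drops to a single bond, C3-C7 drops to a single bond, and C9-C8 drops to a single bond. What comes out is the cyclohexene `N#C[C@H:9]1[CH2:1][CH:5]=[C:3](F)[CH2:7][C@@H:8]1C#N`, with the fluorine still on C3 and the two cyano groups on neighbouring carbons.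

The saddle point and the minima on both sides of it were optimised at B3LYP-D3(BJ)/def2-SVP, and every other level named below is a single point on those structures. Before any number, one convention: energies are given in electronic energy at B3LYP-D3(BJ)/def2-SVP in the gas phase, unless something else is named, and a barrier is counted from the separated molecules.

What is open, then? How high is the climb at the geometry's own level? What does each of the other levels make of the same saddle point? And how is the product placed against the two separate reactants?

Take the barriers one level after another, beginning with the geometry's own. For this step, the barrier in electronic energy above the separated molecules in the gas phase, always with the saddle point and the minima on both sides as optimised at B3LYP-D3(BJ)/def2-SVP, comes to 12.4 kcal/mol at B3LYP-D3(BJ)/def2-SVP, 21.1 kcal/mol at B3LYP/6-31G(d), 11.5 kcal/mol at B3LYP-D3(BJ)/6-31G(d), 15.2 kcal/mol at B3LYP-D3(BJ)/def2-TZVP, 10.3 kcal/mol at PBE0-D3(BJ)/def2-SVP and 18.7 kcal/mol at ωB97X-D/def2-TZVP.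

Now the reaction energies, in the same order of levels. At the geometry's own level the calculation finds a reaction energy in electronic energy between the separate, relaxed molecules of the two sides at B3LYP-D3(BJ)/def2-SVP in the gas phase that comes to -44.6 kcal/mol. Next stands a reaction energy in electronic energy between the separate, relaxed molecules of the two sides at B3LYP/6-31G(d)//B3LYP-D3(BJ)/def2-SVP in the gas phase that comes to -35.7 kcal/mol. With the same basis set comes a reaction energy in electronic energy between the separate, relaxed molecules of the two sides at B3LYP-D3(BJ)/6-31G(d)//B3LYP-D3(BJ)/def2-SVP in the gas phase that comes to -44.5 kcal/mol. After that there is a reaction energy in electronic energy between the separate, relaxed molecules of the two sides at B3LYP-D3(BJ)/def2-TZVP//B3LYP-D3(BJ)/def2-SVP in the gas phase that comes to -38.1 kcal/mol. Then we have a reaction energy in electronic energy between the separate, relaxed molecules of the two sides at PBE0-D3(BJ)/def2-SVP//B3LYP-D3(BJ)/def2-SVP in the gas phase that comes to -55.3 kcal/mol. The list closes with a reaction energy in electronic energy between the separate, relaxed molecules of the two sides at ωB97X-D/def2-TZVP//B3LYP-D3(BJ)/def2-SVP in the gas phase that comes to -47.1 kcal/mol.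

Only now the shifts of the barrier against the geometry's own level, again in that order. In electronic energy in the gas phase, the change from B3LYP-D3(BJ)/def2-SVP to B3LYP/6-31G(d)//B3LYP-D3(BJ)/def2-SVP raises the barrier, counted from the separated molecules, by 8.7 kcal/mol. In electronic energy in the gas phase, the change from B3LYP-D3(BJ)/def2-SVP to B3LYP-D3(BJ)/6-31G(d)//B3LYP-D3(BJ)/def2-SVP moves the barrier, counted from the separated molecules, by 0.9 kcal/mol, which counts as about the same. In electronic energy in the gas phase, the change from B3LYP-D3(BJ)/def2-SVP to B3LYP-D3(BJ)/def2-TZVP//B3LYP-D3(BJ)/def2-SVP raises the barrier, counted from the separated molecules, by 2.8 kcal/mol. In electronic energy in the gas phase, the change from B3LYP-D3(BJ)/def2-SVP to PBE0-D3(BJ)/def2-SVP//B3LYP-D3(BJ)/def2-SVP lowers the barrier, counted from the separated molecules, by 2.1 kcal/mol. In electronic energy in the gas phase, the change from B3LYP-D3(BJ)/def2-SVP to ωB97X-D/def2-TZVP//B3LYP-D3(BJ)/def2-SVP raises the barrier, counted from the separated molecules, by 6.3 kcal/mol.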